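Let us put the two reactions up side by side and read the drawings before anything else. One partner stays the same in both, `C[C:1](C)=[N:7]C(F)(F)F`: C1 carries two methyl groups, and N7, at the other end of the double bond, carries a trifluoromethyl group. The other partner is `[CH:2]#[N+:9][O-:3]` in the hydrogen member and `Cl[C:2]#[N+:9][O-:3]` in the chloro member. We have a chain of three atoms there, C2, N9 and O3, with a positive formal charge on N9 and a negative one on O3. The one thing we have changed is the group on C2: hydrogen in one drawing, chlorine in the other.

Now we join the partners. The hydrogen member runs `[CH:2]#[N+:9][O-:3].C[C:1](C)=[N:7]C(F)(F)F>>C[C:1]1(C)[O:3][N:9]=[CH:2][N:7]1C(F)(F)F`, and the chloro member runs `Cl[C:2]#[N+:9][O-:3].C[C:1](C)=[N:7]C(F)(F)F>>C[C:1]1(C)[O:3][N:9]=[C:2](Cl)[N:7]1C(F)(F)F`. Two bonds form, C2-N7 and O3-C1, N7-C1 drops to a single bond, and C2-N9 drops from a triple to a double bond. The ring in the drawn product has five atoms: C1, O3, N9, C2 and N7. The varied group sits on a reacting atom, then: C2 is one end of a new bond.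

That leaves us with some open questions. What does replacing hydrogen by chlorine on C2 do to the barrier? What does the transition state look like in each member? Where does each step end?

We keep one convention for the energies: energies are given in electronic energy at ωB97M-V/def2-TZVP//B3LYP-D3(BJ)/def2-SVP in the gas phase, unless something else is named, and a barrier is counted from the separated molecules. Let us take the barrier. In the calculation, from the hydrogen member to the chloro member the barrier in electronic energy above the separated molecules at ωB97M-V/def2-TZVP//B3LYP-D3(BJ)/def2-SVP in the gas phase goes down by 5.2 kcal/mol, from 12.8 kcal/mol to 7.6 kcal/mol.

Now for the two saddle points, and we need a measure of progress: by bond order is meant the Wiberg bond order in the IAO basis, at B3LYP-D3(BJ)/def2-SVP. Where along the path do they sit? The transition state is early in both members.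

The chlorine stands on C2. The bond to ask about next is C2-N7, and then O3-C1 at the other end of the partner. How far has each of them come in the two members? The optimised structures settle that: the two members are about the same in the mean share of their change in bond order that the two forming bonds have made, the share of its change in bond order that C2-N7 has made and the share of its change in bond order that O3-C1 has made, all at the transition state.

How evenly do the two new bonds change within each member? The hydrogen member shows a synchronicity of 0.84 at the transition state of the hydrogen member, and the chloro member shows a synchronicity of 0.89 at the transition state of the chloro member.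

Then we turn to the end of the step, the two rings `CC1(C)ON=CN1C(F)(F)F` and `CC1(C)ON=C(Cl)N1C(F)(F)F`. In the calculation, the reaction energy in electronic energy between the separate, relaxed molecules of the two sides at ωB97M-V/def2-TZVP//B3LYP-D3(BJ)/def2-SVP in the gas phase for the hydrogen member, -43.8 kcal/mol, is higher than that for the chloro member, -51.4 kcal/mol.

We close with one further pair of barriers from the calculation: the barrier in electronic energy above the separated molecules at B3LYP-D3(BJ)/def2-SVP in the gas phase for the chloro member, 3.3 kcal/mol, is lower than that for the hydrogen member, 8.8 kcal/mol.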